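On seeing `C=[C:8]1CC(C)[CH:4]1/[CH:9]=[N:7]/O>>C=[C:8]1CC(C)[CH:4]=[CH:9][N:7]1O`, the forecaster thought of one carbon migrating along a three-atom frame, with no hydrogen moving.

What do the drawn structures say? C8 stands in a four-membered ring and carries the exocyclic methylene. C4, its ring neighbour, bears the chain of C9 and N7, and N7 carries the hydroxyl group. The bond N7-C8 forms and C8-C4 breaks. The four-membered ring opens into a six-membered ring that holds N7. C9-C4 rises to a double bond and N7-C9 drops to a single bond.

What sort of transition state should that be? The forecaster pictured a strongly diradical-like structure and not a smoothly concerted one. It expected C8 to sit roughly midway between its two partners, with both partial bonds long. It concluded that the transition state would be central.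

How costly should the shift be? The forecaster mistakenly reasoned that the methylene would make C8 the centre of an allyl-type fragment, when breaking C8-C4 would in fact leave C8 a vinyl-type centre. It expected the oxime end to give an aza-allyl fragment on the other side. It also thought that the hydroxyl group would add some donation. Even so, it argued that the shift would pay for the old carbon-carbon bond before the new carbon-nitrogen bond was worth much. It expected the barrier to stay below that of a plain cleavage of an alkane bond.

And the two partial bonds? The forecaster expected the breaking bond to be stretched past normal. It expected the forming carbon-nitrogen bond to stay long as well. It reasoned that the smaller nitrogen would leave the forming bond a little the tighter of the two.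

Now to the calculation, and to those lengths. The path starts from C8-C4 measuring 1.52 Å at the reactant end of the path. The optimised structure then has C8-C4 measuring 2.07 Å at the transition state. The forecast of 2.25 Å for C8-C4 was 0.18 Å too long. The new bond comes with N7-C8 measuring 1.94 Å. The forecast of 2.15 Å for N7-C8 was 0.21 Å too long. The path closes with N7-C8 measuring 1.40 Å at the product end of the path.

How high is the climb? Barriers are counted from the minimum at the reactant end of the path; unless something else is named they are given in electronic energy, in the gas phase, at ωB97M-V/def2-TZVP//B3LYP-D3(BJ)/def2-SVP. The calculation gives a 67.5 kcal/mol barrier in electronic energy above the minimum at the reactant end of the path at ωB97M-V/def2-TZVP//B3LYP-D3(BJ)/def2-SVP in the gas phase. The blind forecast of 38.0 kcal/mol for the barrier in electronic energy above the minimum at the reactant end of the path at ωB97M-V/def2-TZVP//B3LYP-D3(BJ)/def2-SVP in the gas phase was 29.5 kcal/mol too low.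

What separates the two minima? The step comes out with a -14.6 kcal/mol reaction energy in electronic energy between the minima at the two ends of the path at ωB97M-V/def2-TZVP//B3LYP-D3(BJ)/def2-SVP in the gas phase.

Does the path pause on the way? The path runs in one stage.

Where, then, does the transition state stand? The charges are IAO charges and the bond orders are of Wiberg's kind, in the IAO basis, at B3LYP-D3(BJ)/def2-SVP. The migrating carbon shows 0.04 e on C8 at the reactant end of the path and 0.10 e on C8 at the transition state. Its old partner shows -0.13 e on C4 at the reactant end of the path and -0.23 e on C4 at the transition state. The nitrogen shows -0.11 e on N7 at the reactant end of the path and -0.04 e on N7 at the transition state. The two bonds that form and break carry N7-C8 with a bond order of 0.45 and C8-C4 with a bond order of 0.51. The two bonds of the frame carry C9-C4 with a bond order of 1.27 and N7-C9 with a bond order of 1.59. N7-C8 has made 40% of its change in bond order, and C8-C4 has made 49% of its change in bond order. On average the two forming and breaking bonds stand at 45% of their change in bond order. The blind forecast that the transition state would be central holds: this is a central transition state.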